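Which bonds have to be made and which broken, named by their labels? Read them off the reaction as drawn: `Cc1ccc([N:9]=[N+:8]=[N-:6])cc1.C/[CH:5]=[CH:1]/C=O>>Cc1ccc([N:9]2[N:8]=[N:6][C@@H:1](C=O)[C@@H:5]2C)cc1`. The step drawn here, read from left to right, is a 1,3-dipolar cycloaddition of an azide to an alkene.

What are the two molecules? One is an aryl azide: a benzene ring with a methyl group para to a chain of three nitrogens. N9 is the nitrogen attached to the ring, N8 is the central nitrogen with a formal plus charge, and N6 is the terminal nitrogen with a formal minus charge. The other is an unsaturated aldehyde with four carbons, drawn as the trans alkene. C5 and C1 share the carbon-carbon double bond; C5 bears a methyl group and a hydrogen, and C1 bears the aldehyde group and a hydrogen.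

Now the bonds. Two new bonds form, N9-C5 and N6-C1. Which nitrogen meets which carbon? N9, with the aryl ring on it, is joined to C5, the carbon with the methyl group, and the terminal N6 is joined to C1, the carbon with the aldehyde group. What gives way? C5-C1 drops to a single bond, and N9-N8 drops to a single bond. N8-N6 is drawn as a double bond on both sides of the arrow. Does anything leave? No: every atom of both molecules stands in the product.

What is new at the end? A five-membered ring of N9, N8, N6, C1 and C5, in which N8 and N6 carry no formal charge. N9 still bears the aryl ring, and C1 and C5 are drawn as stereocentres.

Barriers from the separated molecules, in electronic energy, in the gas phase, on geometries optimised at B3LYP-D3(BJ)/def2-SVP. -8.6 kcal/mol: by so much this step's barrier moves from B3LYP/def2-SVP, 20.4 kcal/mol, to B3LYP-D3(BJ)/def2-SVP, 11.8 kcal/mol. That move has a median of -7.8 kcal/mol in its class (443 steps computed alike) and runs from -9.4 kcal/mol to -6.3 kcal/mol in eight of ten: this step lies inside that span. The barrier at B3LYP/def2-SVP with the class's median added came within 1.6 kcal/mol of the barrier at B3LYP-D3(BJ)/def2-SVP in eight of ten or more of these steps: allow for as much on a next step of the class. For this step too the sum came within the allowance: 12.6 kcal/mol, 0.8 kcal/mol from its barrier at B3LYP-D3(BJ)/def2-SVP.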